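`N#C[C:4]1(C#N)[CH:6]=[CH:8][CH:5]=[CH:10][CH2:3][S:7]1(=O)=O`

Two cyano groups sit on C4, the carbon on one side of the sulfur S7, and the carbon on the other side, C3, is a methylene with two hydrogens, in the step `N#C[C:4]1(C#N)[CH:6]=[CH:8][CH:5]=[CH:10][CH2:3][S:7]1(=O)=O>>N#C[C:4](C#N)=[CH:6]/[CH:8]=[CH:5]\[CH:10]=[CH2:3].O=[S:7]=O`. As drawn, from left to right, this step is a cheletropic loss of sulfur dioxide from a 2,7-dihydrothiepine 1,1-dioxide to a hexa-1,3,5-triene whose middle double bond is cis along the chain. The reactant `N#C[C:4]1(C#N)[CH:6]=[CH:8][CH:5]=[CH:10][CH2:3][S:7]1(=O)=O` is a ring of seven atoms, running S7, C4, C6, C8, C5, C10, C3 and back to S7. S7 carries two oxygens. C4 has no hydrogen, its four bonds going to two cyano carbons, S7 and C6. The ring holds two carbon-carbon double bonds, between C6 and C8 and between C5 and C10. Two bonds break: C4-S7 and C3-S7. S7 leaves with its two oxygens as `O=S=O`, and the open chain `[CH2:3]=[CH:10]/[CH:5]=[CH:8]\[CH:6]=[C:4](C#N)C#N` remains. C4-C6, C8-C5 and C10-C3 each rise to a double bond, while C6-C8 and C5-C10 each drop to a single bond. C4 now ends the chain with its two cyano groups and a double bond to C6, and C3 ends it as a methylene end doubly bonded to C10. Counted from the reactant at its lowest located minimum: electronic energies, gas phase, geometries from B3LYP-D3(BJ)/def2-SVP throughout. Between B3LYP-D3(BJ)/def2-SVP and B3LYP-D3(BJ)/def2-TZVP this step's barrier moves by +2.8 kcal/mol: from 8.9 kcal/mol to 11.7 kcal/mol. For that change the class's median is +4.9 kcal/mol over 109 steps computed alike; eight of ten lie between +4.3 kcal/mol and +5.3 kcal/mol; this step lies under the lower end of that span. A next step of this class computed alike: its barrier at B3LYP-D3(BJ)/def2-SVP plus the class's median, give or take 0.6 kcal/mol, is what to expect at B3LYP-D3(BJ)/def2-TZVP: it held in eight of ten or more of these steps. Left as it stands, this step's 8.9 kcal/mol at B3LYP-D3(BJ)/def2-SVP lies 2.8 kcal/mol from its barrier at B3LYP-D3(BJ)/def2-TZVP; with the median added the sum reads 13.8 kcal/mol and misses by 2.1 kcal/mol: outside the allowance. The 109 steps counted include this step. This step's barrier is better taken from ωB97M-V/def2-TZVP, which on the same geometries gives 24.1 kcal/mol.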